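The bonds that have to be made and broken are named by the atom labels of the reaction as drawn, `[CH3:4][OH:8].c1ccc(/[CH:7]=[N:9]/c2ncco2)cc1>>[CH2:4]=[O:8].c1ccc([CH2:7][NH:9]c2ncco2)cc1`. As drawn, from left to right, this step is an uncatalysed transfer of two hydrogens from an alcohol to an imine.

The alcohol is methanol, `[CH3:4][OH:8]`. Its carbon, C4, bears H4 and two further hydrogens and is joined to O8, which carries H8. The imine is `c1ccc(/[CH:7]=[N:9]/c2ncco2)cc1`, with a double bond between C7 and N9. C7 bears one hydrogen and a phenyl ring. N9 bears an oxazole ring, attached through the ring carbon that lies between the ring oxygen and the ring nitrogen. This ring has five members: one oxygen, one nitrogen and three carbons. Each reactant is neutral as drawn, and neither ring of the imine holds a labelled atom.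

The atoms that give up hydrogen, C4 and O8, are bonded to each other, and the atoms that receive it, C7 and N9, are likewise bonded to each other. H4-C4 breaks and H4-C7 forms, so H4 passes from carbon to carbon. O8-H8 breaks and H8-N9 forms, so H8 passes from oxygen to nitrogen. In the same step, C4-O8 rises to a double bond and C7-N9 drops to a single bond.

The products are formaldehyde, `[CH2:4]=[O:8]`, in which C4 now bears two hydrogens and a double bond to O8, and the secondary amine `c1ccc([CH2:7][NH:9]c2ncco2)cc1`. In the amine, C7 is now a methylene carbon, and N9 now bears a hydrogen between the benzyl group and the oxazole ring.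

Gas phase, electronic energies, barriers from the separated molecules; the geometries come from B3LYP-D3(BJ)/def2-SVP. The barrier of this step: 28.4 kcal/mol at B3LYP/def2-SVP; 22.4 kcal/mol at B3LYP-D3(BJ)/def2-SVP; the move, -6.0 kcal/mol. That move has a median of -6.8 kcal/mol in its class (50 steps computed alike) and runs from -8.9 kcal/mol to -5.6 kcal/mol in eight of ten: this step lies inside that span. The barrier at B3LYP/def2-SVP with the class's median added came within 2.1 kcal/mol of the barrier at B3LYP-D3(BJ)/def2-SVP in eight of ten or more of these steps: allow for as much on a next step of the class. For this step too the sum came within the allowance: 21.6 kcal/mol, 0.8 kcal/mol from its barrier at B3LYP-D3(BJ)/def2-SVP; without the median added the miss is 6.0 kcal/mol; this step is one of the 50 steps counted. B3LYP-D3(BJ)/def2-SVP puts this step's barrier too low: on the same geometries ωB97M-V/def2-TZVP gives 30.7 kcal/mol.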